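`[BH3-:4][NH3+:8].C[C:3](C)=[N:7]c1ccccc1F`

To get from left to right here, two bonds have to be made, H8-N7 and H4-C3, and two have to be broken, H8-N8 and B4-H4: `[BH3-:4][NH3+:8].C[C:3](C)=[N:7]c1ccccc1F>>[BH2:4][NH2:8].C[CH:3](C)[NH:7]c1ccccc1F`. As drawn, from left to right, this step is a transfer of two hydrogens from an amine borane to an imine.

Take the left side first. In the amine borane `[BH3-:4][NH3+:8]`, boron B4 and nitrogen N8 are joined. B4 carries three hydrogens and a formal negative charge, and N8 carries three hydrogens and a formal positive charge. Only two of those six hydrogens are transferred: H4 on B4 and H8 on N8. In the imine `C[C:3](C)=[N:7]c1ccccc1F`, C3 is joined to two methyl groups and doubly bonded to N7, and N7 carries a six-membered ring with a fluorine on the carbon next to the one bound to N7.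

So H4 has to move from B4 to C3, and H8 from N8 to N7. Each hydrogen has its own destination as drawn: H4 goes to C3 alone and H8 to N7 alone. On the right side the C3-N7 double bond drops to a single bond, which gives `CC(C)Nc1ccccc1F`, with the methyl groups and the ring unchanged. The other product is `[BH2:4][NH2:8]`, with B4 and N8 still joined and each carrying two hydrogens. Both formal charges are gone on the right side.

For the numbers that come next, barriers are counted from the complex of the two partners; unless something else is named they are given in electronic energy, in the gas phase, at B3LYP-D3(BJ)/def2-SVP. By bond order is meant the Wiberg bond order in the IAO basis, by charge the IAO charge.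

The atoms to look at are H8 and H4. At 25% of the stretch of the path in which the bonds change the electronic energy at B3LYP-D3(BJ)/def2-SVP in the gas phase is 15.6 kcal/mol above the complex of the two partners, with H8-N7 at 1.57 Å (bond order 0.20), H4-C3 at 1.68 Å (0.17), H8-N8 at 1.08 Å (0.70), B4-H4 at 1.25 Å (0.76).

Where does the transition state lie? The transition state lies at 36% of the stretch of the path in which the bonds change.

How high does the path go there? The calculation gives an 18.6 kcal/mol barrier in electronic energy above the complex of the two partners at B3LYP-D3(BJ)/def2-SVP in the gas phase. Right beside it stands a 23.6 kcal/mol barrier in electronic energy above the complex of the two partners at ωB97M-V/def2-TZVP//B3LYP-D3(BJ)/def2-SVP in the gas phase.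

How far have the bonds come at that saddle point? Judged by how far the bond changes have come at the transition state, 39% on average (under 40% early, over 60% late), the transition state is early; the per cent of the stretch says where it lies on the way, which is another measure.

Do the two new bonds, H8-N7 and H4-C3, change together, or one after the other? Along the path H8-N7 and H4-C3 change together.

And the two bonds at H8, the one being made and the one being broken? Along the path H8-N7 and H8-N8 change together.

The atoms to look at next are B4 and N8, where H4 and H8 started. At 96% of the stretch of the path in which the bonds change the electronic energy at B3LYP-D3(BJ)/def2-SVP in the gas phase is 10.7 kcal/mol below the complex of the two partners, with H8-N7 at 1.02 Å (bond order 0.86), H4-C3 at 1.11 Å (0.85), H8-N8 at 2.03 Å (0.04), B4-H4 at 1.86 Å (0.08).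

The point at 96% of that stretch is not the path's end: its energy stands 11.3 kcal/mol above the minimum at the product end of the path. The step comes out with a -22.0 kcal/mol reaction energy in electronic energy between the minima at the two ends of the path at B3LYP-D3(BJ)/def2-SVP in the gas phase.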